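The forecaster thought at once of oxygen transfer from a peracid to a double bond, all in one transition state. As drawn, `C[C:6](F)=[CH2:1].C[C:2](=[O:3])[O:10][OH:4]>>C[C@@:6]1(F)[CH2:1][O:4]1.C[C:2]([OH:3])=[O:10]` asks for this: C1-O4 forms and C6-O4 forms, which closes the three-membered ring of `C[C@@:6]1(F)[CH2:1][O:4]1`. O4-O10 breaks, O4-H4 breaks, and H4-O3 forms, which leaves `C[C:2](=[O:10])[OH:3]`. To fix the names, partner A is `[CH2:1]=[C:6](C)F`, which bears C1 and C6, and partner B is `C[C:2](=[O:3])[O:10][OH:4]`, which bears C2, O3, O4, H4 and O10.

The forecaster reasoned that the methyl group on C6 would help attack by the incoming oxygen, but that the fluorine on the same carbon would pull electron density out of the double bond. It thought that the fluorine would outweigh the methyl group. The barrier was therefore expected to stand somewhat above that of a plain alkyl-substituted alkene, and the forecaster argued that the tight cyclic arrangement would cost entropy on top. On geometry, the forecaster pictured the cleavage of the peroxide bond as the driver of the transfer, so O4-O10 should be clearly stretched at the saddle point. The proton was expected to move afterwards, so that O4-H4 should be only slightly elongated there. The forecaster concluded that peroxide cleavage would have gone some way while carbon-oxygen bonding and proton transfer would be incomplete, and that the transition state would therefore be central.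

Now to the optimised saddle point, which carries a single imaginary frequency of 438i cm-1. The peroxide bond comes up for inspection at the start: the calculation has O4-O10 measuring 1.43 Å at the reactant end of the path and O4-O10 measuring 1.86 Å at the transition state. On that stretch, the forecast of 1.86 Å for O4-O10 is exactly the calculated value and counts as a hit. The bond from O4 to the proton shows O4-H4 measuring 0.99 Å at the reactant end of the path and O4-H4 measuring 1.02 Å at the transition state. The forecast of 1.02 Å for O4-H4 is exactly the calculated value and counts as a hit. On the receiving side of the proton, H4-O3 at the transition state, 1.58 Å, is longer than O4-H4, 1.02 Å. For the two contacts from the alkene carbons to the oxygen, C6-O4 at the transition state, 2.09 Å, is longer than C1-O4, 2.03 Å.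

Lengths alone do not tell how far each bond has come, and for that a convention is needed: the bond orders are of Wiberg's kind, in the IAO basis and the charges are IAO charges, at B3LYP-D3(BJ)/def2-SVP. For the peroxide bond, O4-O10 has made 49% of its change in bond order at the transition state, and for the proton's old bond, O4-H4 has made 13% of its change in bond order. At the carbons, C1-O4 has made 38% of its change in bond order and C6-O4 has made 27% of its change in bond order. Over the whole set, on average the several forming and breaking bonds stand at 29% of their change in bond order. As to where the saddle point sits on the path, the blind forecast that the transition state would be central does not hold: this is an early transition state.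

Charge moves between the two molecules as well: partner A has given up 0.35 e of charge at the transition state. The oxygen that stays with the acid carries a charge of -0.15 e on O10 at the reactant end of the path and a charge of -0.35 e on O10 at the transition state.

What remains is the height of the climb. For the energies, the level is ωB97M-V/def2-TZVP//B3LYP-D3(BJ)/def2-SVP in the gas phase and the energies are given in free energy (low modes after Grimme, 1 M), unless something else is named; a barrier is counted from the complex of the two partners. A split of the climb into its parts is available in electronic energy: the 1.8 kcal/mol of electronic energy to distort partner A, the 29.1 kcal/mol of electronic energy to distort partner B and the electronic interaction energy of -17.4 kcal/mol between them add up to the barrier of 13.5 kcal/mol in electronic energy above the separated molecules at B3LYP-D3(BJ)/def2-SVP in the gas phase. Between the two ends the calculation gives a -54.5 kcal/mol reaction energy in free energy (low modes after Grimme, 1 M) between the minima at the two ends of the path at ωB97M-V/def2-TZVP//B3LYP-D3(BJ)/def2-SVP in the gas phase. The step itself has a barrier in free energy (low modes after Grimme, 1 M) above the complex of the two partners at ωB97M-V/def2-TZVP//B3LYP-D3(BJ)/def2-SVP in the gas phase that comes to 28.4 kcal/mol. Against that figure, the blind forecast of 21.0 kcal/mol for the barrier in free energy (low modes after Grimme, 1 M) above the complex of the two partners at ωB97M-V/def2-TZVP//B3LYP-D3(BJ)/def2-SVP in the gas phase lies 7.4 kcal/mol under the calculated value.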